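On the left stands `[CH3:6][CH2:8][S@@:4](C)=[N:3]S(=O)(=O)Cc1ccccc1`. Its sulfur, S4, carries a methyl group, an ethyl group and a double bond to the nitrogen N3. N3 carries a sulfonyl group, and that second sulfur bears a benzyl group, a methylene link to a phenyl ring. The ethyl group is attached to S4 through its methylene carbon, C8, which has two hydrogens. C6 is the methyl end of the ethyl group, and H6 is one of the three hydrogens on C6. With its labels, the step is drawn as `C[S@:4]([CH2:8][CH3:6])=[N:3]S(=O)(=O)Cc1ccccc1>>[CH2:6]=[CH2:8].C[S:4][NH:3]S(=O)(=O)Cc1ccccc1`. As drawn, from left to right, this step is a syn elimination of a sulfilimine over five centres, the nitrogen taking the beta hydrogen, giving an alkene and a sulfenamide.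

On the right stand two separate molecules. One is `[CH2:6]=[CH2:8]`, ethene, made of C6 and C8 with two hydrogens on each carbon. The other is `C[S:4][NH:3]S(=O)(=O)Cc1ccccc1`, the sulfenamide: S4 bears the methyl group and a single bond to N3, and N3 bears the former H6 and the benzylsulfonyl group. The new bond on the product side is H6-N3, on the nitrogen that has no hydrogen on the left. H6-C6 is gone, with H6 passing from C6 to N3. C8-S4 is gone as well. C6-C8, a single bond on the left, rises to a double bond. The sulfur-nitrogen bond is drawn double on the left and single on the right. S4 is drawn with a set configuration on the left and with none on the right.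

Both levels are run on one set of geometries, from B3LYP-D3(BJ)/def2-SVP; the comparison is of electronic energies in the gas phase; a reaction energy is the difference between the separate, relaxed molecules of the two sides. From B3LYP-D3(BJ)/def2-SVP to B3LYP-D3(BJ)/def2-TZVP this step's reaction energy goes from 0.6 kcal/mol to 4.8 kcal/mol: a shift of +4.2 kcal/mol. Within the class, over 39 counted steps, the median shift is +3.2 kcal/mol, with eight of ten between +2.1 kcal/mol and +4.9 kcal/mol; this step is among those counted and lies inside that span. As to a further step of the class, the reaction energy at B3LYP-D3(BJ)/def2-TZVP is estimated as the one at B3LYP-D3(BJ)/def2-SVP plus 3.2 kcal/mol, give or take 1.7 kcal/mol, that span's farthest reach from its median; it is the shift's spread that the margin measures: how near either level comes to the true value is another matter. Applied to this step, the rule turns 0.6 kcal/mol into 3.8 kcal/mol (plus 3.2 kcal/mol), against 4.8 kcal/mol at B3LYP-D3(BJ)/def2-TZVP; the two values lie 1.0 kcal/mol apart, inside the margin.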